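Groups first, as drawn in `C[C:7]([CH:2]=[CH2:6])=[CH2:8].c1csc([CH:5]=[O:1])c1>>C[C:7]1=[CH:2][CH2:6][C@H:5](c2cccs2)[O:1][CH2:8]1`: a methyl group sits on C7 of isoprene, and a thiophene ring sits on C5, the aldehyde carbon, joined through the ring carbon next to sulfur. As drawn, from left to right, this step is a hetero-Diels-Alder reaction of a diene with a heterodienophile.

The left side holds two separate molecules. In isoprene, C6 and C8 are the two methylene ends and C2 and C7 are the inner carbons, with C2 carrying one hydrogen. In the thiophene aldehyde, C5 carries one hydrogen and is doubly bonded to O1. The right side holds one molecule, a six-membered ring with one oxygen in it, running O1, C8, C7, C2, C6, C5.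

Two bonds form: C6-C5 joins one methylene end to the aldehyde carbon, and C8-O1 joins the other methylene end to the aldehyde oxygen. Nothing is cut outright. C5-O1 drops to a single bond. C6-C2 drops to a single bond. C7-C8 drops to a single bond. C2-C7 rises to a double bond, and this ring double bond carries the methyl group at C7. C5 now bears O1, C6, the thiophene ring and its hydrogen, and it is drawn as a stereocentre of one configuration.

Both levels are run on one set of geometries, from B3LYP-D3(BJ)/def2-SVP; all energies are electronic energies in the gas phase; by reaction energy is meant the difference between the separate, relaxed molecules of the two sides. The reaction energy of this step is -14.0 kcal/mol at B3LYP/def2-SVP, -22.0 kcal/mol at B3LYP-D3(BJ)/def2-SVP: the reaction energy shifts by -8.0 kcal/mol. Within the class, over 648 counted steps, shifts run from -8.3 kcal/mol to -5.1 kcal/mol in eight cases of ten, with a median of -6.7 kcal/mol; this step is among those counted and lies inside that span. With a further step of this class in hand, take 6.7 kcal/mol off the value at B3LYP/def2-SVP, and the result estimates its reaction energy at B3LYP-D3(BJ)/def2-SVP, give or take 1.6 kcal/mol (how far the span above reaches from its median); it is the shift's spread that the margin measures: how near either level comes to the true value is another matter. On this step: -14.0 kcal/mol less 6.7 kcal/mol gives -20.7 kcal/mol; at B3LYP-D3(BJ)/def2-SVP the calculation gives -22.0 kcal/mol, a gap of 1.3 kcal/mol, inside the margin.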